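`C[O:6]/[C:1](C)=N\[CH:4]=[CH:7]/C`

How much does the kind of calculation matter for the barrier of this step, and what should I allow for on the next one of its kind?

Start with the groups in the drawing. In the reactant, C1 carries a methyl group and the methoxy oxygen O6, and a double bond joins it to the nitrogen. That nitrogen is singly bonded to C4, which bears one hydrogen and is doubly bonded to C7, and C7 bears one hydrogen and a methyl group. The step as drawn is `C[O:6]/[C:1](C)=N\[CH:4]=[CH:7]/C>>C[O:6][CH:7](C)[CH:4]1N=[C:1]1C`. In this step a carbon-carbon bond forms, a carbon-oxygen bond forms, a carbon-oxygen bond breaks and a carbon-carbon double bond becomes a single bond; the steps of its class, steps that start from one molecule, taken from a public data set and computed anew, all share this pattern of bonds between the same elements. The sorting looks at the changing bonds and at which of them share an atom, at nothing beyond in the molecule; the members hold up to 10 non-hydrogen atoms.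

Now take the labelled atoms in turn. C1-O6 breaks, and O6, with its methyl group, gains a new bond to C7: C7-O6 forms. C1-C4 forms, and C4-C7 drops to a single bond. At the saddle point the reacting atoms C1, C4, C7 and O6 form a ring of four atoms. The product, `C[O:6][CH:7](C)[CH:4]1N=[C:1]1C`, holds a new ring of three atoms: C1, C4 and the nitrogen, with the carbon-nitrogen double bond inside it. C1 now bears its methyl group and ring bonds alone. C4 bears one hydrogen and C7 as a side chain, and C7 bears the methoxy group, a methyl group and one hydrogen.

Electronic energies in the gas phase, barriers from the minimum at the reactant end of the path; both levels on geometries from B3LYP-D3(BJ)/def2-SVP. Between B3LYP/def2-SVP and B3LYP-D3(BJ)/def2-SVP this step's barrier moves by -0.9 kcal/mol: from 94.2 kcal/mol to 93.3 kcal/mol. Eight of ten of the 125 steps of its class computed alike show a move between -1.5 kcal/mol and +0.1 kcal/mol, with a median of -0.6 kcal/mol: this step lies inside that span. A median move of -0.6 kcal/mol is less than the scatter around it: the allowance counts for more than the median; what carries over to a next step computed alike is the barrier at B3LYP/def2-SVP plus the class's median, with an allowance of 0.9 kcal/mol, as an estimate of the barrier at B3LYP-D3(BJ)/def2-SVP: of the steps counted, eight of ten or more bear that out. Left as it stands, this step's 94.2 kcal/mol at B3LYP/def2-SVP lies 0.9 kcal/mol from its barrier at B3LYP-D3(BJ)/def2-SVP; the class's median added gives a sum of 93.6 kcal/mol, 0.3 kcal/mol away: within the allowance. The 125 steps counted include this step.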